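`[F:7][C:4][F:2].c1ccc([C:6]#[C:9]c2ccoc2)cc1`

Note to self: start with what hangs on the reacting atoms. C4 carries two fluorines, F7 and F2, and those are its only two bonds; it bears no charge as drawn. C6 carries a phenyl ring. C9 carries a furan ring, five-membered, with four carbons and one oxygen; one further ring carbon stands between the oxygen and the ring carbon bonded to C9. Neither C6 nor C9 bears a hydrogen. A triple bond joins C6 and C9 on the left-hand side.

The step as drawn: `[F:7][C:4][F:2].c1ccc([C:6]#[C:9]c2ccoc2)cc1>>c1ccc([C:6]2=[C:9](c3ccoc3)[C@:4]2([F:7])[F:2])cc1`.

As drawn, from left to right, this step is an addition of a singlet carbene to an alkyne (a cyclopropene forms).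

The left-hand side has two separate molecules: difluorocarbene, which is one carbon and its two fluorines, and the alkyne, which has a different ring at each end. The right-hand side has one molecule, the cyclopropene, and it holds every carbon, oxygen and fluorine of both partners. Two bonds form, C4-C6 and C4-C9, one from the carbene carbon to each alkyne carbon. C4 bonds to both ends of the alkyne, so the two different rings leave no choice of end and the drawing has one constitution of product. No bond is drawn as broken. On the product side C4 has four bonds. C6-C9 is drawn there as a double bond. The new ring has three atoms: C4, C6 and C9, with that double bond as one of its sides.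

Electronic energies in the gas phase are used throughout; reaction energies are differences between the separate, relaxed molecules of the two sides; the geometries come from B3LYP-D3(BJ)/def2-SVP and stay the same at both levels. The reaction energy of this step is -57.7 kcal/mol at B3LYP-D3(BJ)/def2-SVP, -52.2 kcal/mol at ωB97M-V/def2-TZVP; that is a shift of +5.5 kcal/mol. In this class, with 239 steps counted, the shift has a median of +6.1 kcal/mol, eight of ten from +5.0 kcal/mol to +7.3 kcal/mol; this step, one of those counted, lies inside that span. With a further step of this class in hand, the class's rule gives its reaction energy at ωB97M-V/def2-TZVP as the one at B3LYP-D3(BJ)/def2-SVP plus 6.1 kcal/mol, give or take 1.2 kcal/mol, that span's farthest reach from its median; it is the shift's spread that the margin measures: how near either level comes to the true value is another matter. Worked on this step, -57.7 kcal/mol plus 6.1 kcal/mol makes -51.6 kcal/mol; at ωB97M-V/def2-TZVP the calculation gives -52.2 kcal/mol, 0.6 kcal/mol away, inside the margin.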